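Before anything else, look at which groups sit on the reacting atoms in `CC[CH:4]=[C:9]=O.CC(C)[CH:8]=[C:1]=O>>CC[C@H:4]1[C:9](=O)[C@H:8](C(C)C)[C:1]1=O`. What do you see on the left? You see two ketenes, each with a carbon-carbon double bond running straight into a carbon-oxygen double bond. In one, C4 carries an ethyl group and one hydrogen, and its neighbour C9 carries only the oxygen. In the other, C8 carries an isopropyl group and one hydrogen, and its neighbour C1 again carries only the oxygen. Each molecule therefore brings one substituted carbon and one carbonyl carbon to the reaction.

What does the right side show? It shows a four-membered ring of carbon atoms with two ketone groups opposite each other. Now walk round that ring: C4, C9, C8, C1, and back to C4. Which atoms have new neighbours? C4 is now joined to C1, and C9 is now joined to C8, so the substituted carbon of each molecule has bonded to the carbonyl carbon of the other. Each ketone carbon of the ring stands between the carbon with the ethyl group and the carbon with the isopropyl group.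

And what becomes of the old double bonds? C4-C9 drops to a single bond, and C8-C1 drops to a single bond. Both carbon-oxygen double bonds stay as drawn, one at C9 and one at C1. C4 and C8 each keep their hydrogen and their alkyl group, and the product as drawn has defined stereocentres at both. Nothing leaves, so every atom of the two ketenes ends up in the product. How high is the saddle point between the two ketenes and this ring?

Each number in a solvent rests on single points at the gas-phase geometries, in electronic energy at B3LYP-D3(BJ)/def2-SVP, and is set against the gas phase; the barrier is counted from the complex of the two partners; up to 0.5 kcal/mol counts as about the same. For this pair the calculation gives a barrier of 17.9 kcal/mol in the gas phase. Acetonitrile lowers the barrier by 6.7 kcal/mol in the conductor-like model and lowers it by 7.0 kcal/mol in SMD. Toluene lowers the barrier by 3.5 kcal/mol in the conductor-like model and lowers it by 3.1 kcal/mol in SMD. In the conductor-like model the barrier comes out 3.2 kcal/mol lower in acetonitrile than in toluene. By charge is meant the IAO charge. The labelled atoms are C4 and C9 of the ethyl ketene and C8 and C1 of the isopropyl ketene, and at them the bonds C4-C1 and C9-C8 form, and C4-C9 and C8-C1 each drop to a single bond. Signs aside, the labelled atoms bear 0.21 e less charge at the transition state than at the reactant end of the path. In every 100 steps computed alike whose labelled atoms bear over 0.10 e less charge, signs aside, at the transition state, acetonitrile in the conductor-like model lowers the barrier in 31, raises it in 33 and leaves it about the same in 36: this step belongs to the 31 with the lower barrier; in SMD acetonitrile lowers this step's barrier.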